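How high is the barrier when this boron compound adds to the aldehyde, and how much does the number depend on the level of theory?

Let's begin with the groups on the reacting atoms, since they can be read straight from the structures. In `CO[B:1](OC)[CH2:5]/[CH:8]=[CH:9]\C`, boron B1 carries two methoxy groups and the methylene carbon C5. C5 is joined to C8, C8 is double-bonded to C9, and C9 carries a methyl group. In `C=C[CH:7]=[O:4]`, the aldehyde carbon C7 carries a vinyl group and is double-bonded to O4.

Now write out the whole change: `CO[B:1](OC)[CH2:5]/[CH:8]=[CH:9]\C.C=C[CH:7]=[O:4]>>C=C[C@@H:7]([C@H:9](C)[CH:8]=[CH2:5])[O:4][B:1](OC)OC`. Two bonds form, C9-C7 and B1-O4, and one breaks, C5-B1. Reading the two sides against each other, C8-C5 rises to a double bond, C9-C8 drops to a single bond, and O4-C7 drops to a single bond. As drawn, from left to right, this step is an allylboration of an aldehyde.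

The saddle point and the minima on both sides were optimised at B3LYP-D3(BJ)/def2-SVP in the gas phase. At that saddle point the reacting atoms form a ring of six atoms, in a chair. Every other level that we meet here is a single point on those same geometries. That leaves two questions for us. How high is the barrier at the geometry's own level, and what number does each of the other levels give?

Take the geometry's own level first. Energies are given in electronic energy at B3LYP-D3(BJ)/def2-SVP in the gas phase, unless something else is named, and a barrier is counted from the separated molecules. For this step the calculation has a barrier in electronic energy above the separated molecules at B3LYP-D3(BJ)/def2-SVP in the gas phase that comes to 1.0 kcal/mol. The two ends of the step are separated by a reaction energy in electronic energy between the separate, relaxed molecules of the two sides at B3LYP-D3(BJ)/def2-SVP in the gas phase that comes to -40.8 kcal/mol.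

There is a second place to count from, the complex of the two molecules. From that starting point, the step has a barrier in electronic energy above the complex of the two partners at B3LYP-D3(BJ)/def2-SVP in the gas phase that comes to 11.3 kcal/mol. Counted from the complex of the two partners the barrier in electronic energy at B3LYP-D3(BJ)/def2-SVP in the gas phase is 10.3 kcal/mol higher than counted from the separated molecules. The depth of the complex is no sharp number here: in a double-zeta basis close partners borrow each other's basis functions, and that lowers both the complex and the transition state by a few kcal/mol against the separated molecules.

Now let's turn to the single points, one at a time, and ask the same things of each.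

Take M06-2X/6-311+G(d,p) next. Here the step has a barrier in electronic energy above the separated molecules at M06-2X/6-311+G(d,p)//B3LYP-D3(BJ)/def2-SVP in the gas phase that comes to 4.9 kcal/mol. For the step as a whole, the calculation gives a reaction energy in electronic energy between the separate, relaxed molecules of the two sides at M06-2X/6-311+G(d,p)//B3LYP-D3(BJ)/def2-SVP in the gas phase that comes to -42.4 kcal/mol. Set against the geometry's own level, going from B3LYP-D3(BJ)/def2-SVP to M06-2X/6-311+G(d,p)//B3LYP-D3(BJ)/def2-SVP, in electronic energy in the gas phase, raises the barrier, counted from the separated molecules, by 3.9 kcal/mol.

The remaining one is PBE0-D3(BJ)/def2-TZVP. On the same saddle point we now find a barrier in electronic energy above the separated molecules at PBE0-D3(BJ)/def2-TZVP//B3LYP-D3(BJ)/def2-SVP in the gas phase that comes to 3.3 kcal/mol. The two ends of the step are here separated by a reaction energy in electronic energy between the separate, relaxed molecules of the two sides at PBE0-D3(BJ)/def2-TZVP//B3LYP-D3(BJ)/def2-SVP in the gas phase that comes to -39.4 kcal/mol. Once more against the geometry's own level, going from B3LYP-D3(BJ)/def2-SVP to PBE0-D3(BJ)/def2-TZVP//B3LYP-D3(BJ)/def2-SVP, in electronic energy in the gas phase, raises the barrier, counted from the separated molecules, by 2.3 kcal/mol.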